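In the reactant `CC[CH2:9]/[CH:4]=[CH:7]\[CH:11]=[CH:8]/[C:6](C(=O)OC)=[CH2:3]`, C9 carries the ethyl group and the hydrogen H9, and it is joined to C4 of the chain. At the far end, C6 carries the ester group and is double-bonded to a methylene end, C3. In the product `CC\[CH:9]=[CH:4]/[CH:7]=[CH:11]\[CH:8]=[C:6](\C(=O)OC)[CH3:3]`, the former H9 stands on C3, now a methyl group on C6, and C9 still carries the ethyl group.

As drawn, from left to right, this step is a [1,7]-sigmatropic hydrogen shift.

Reading the two drawings against each other, the H9-C3 bond forms and the H9-C9 bond breaks. C9-C4 rises to a double bond, as do C7-C11 and C8-C6. C4-C7, C11-C8 and C6-C3 each drop to a single bond.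

What would a synthetic chemist make of these groups? The forecaster reasoned that the ester group should polarize the end alkene and leave C3 a willing acceptor of the hydrogen. The alkyl group on C9 was thought to stabilize partial positive character at that carbon. The forecaster expected a barrier below that of a typical sigma-bond cleavage. For the two ends of the step, the forecaster reasoned that one more alkyl substituent on the double-bond carbons should favour the product. It expected a downhill reaction.

Now for the height of the climb. Before any figure, what follows is electronic energy at ωB97M-V/def2-TZVP on geometries from B3LYP-D3(BJ)/def2-SVP in the gas phase wherever nothing else is named, with each barrier counted from the reactant at its lowest located minimum. The calculation finds a barrier in electronic energy above the reactant at its lowest located minimum at ωB97M-V/def2-TZVP//B3LYP-D3(BJ)/def2-SVP in the gas phase that comes to 22.0 kcal/mol. On that figure, the blind forecast of 22.0 kcal/mol for the barrier in electronic energy above the reactant at its lowest located minimum at ωB97M-V/def2-TZVP//B3LYP-D3(BJ)/def2-SVP in the gas phase came out exactly right, which counts as a hit.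

A working chemist seldom stops at the bare electronic energy. With zero-point energy counted, the step has a barrier in electronic energy with zero-point energy above the reactant at its lowest located minimum at ωB97M-V/def2-TZVP//B3LYP-D3(BJ)/def2-SVP in the gas phase that comes to 19.5 kcal/mol. Thermal terms then bring us to a barrier in enthalpy above the reactant at its lowest located minimum at ωB97M-V/def2-TZVP//B3LYP-D3(BJ)/def2-SVP in the gas phase that comes to 18.7 kcal/mol. Moving on to free energy, the harmonic treatment has a barrier in free energy (harmonic, 1 atm) above the reactant at its lowest located minimum at ωB97M-V/def2-TZVP//B3LYP-D3(BJ)/def2-SVP in the gas phase that comes to 21.5 kcal/mol.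

The treatment of low modes after Grimme gives each vibration an entropy between that of a harmonic oscillator and that of a free rotor, closer to the rotor the softer the vibration, and it keeps zero-point energy and enthalpy harmonic. Applied here, it gives a barrier in free energy (low modes after Grimme, 1 atm) above the reactant at its lowest located minimum at ωB97M-V/def2-TZVP//B3LYP-D3(BJ)/def2-SVP in the gas phase that comes to 20.6 kcal/mol.

Switching the standard state, the harmonic treatment has a barrier in free energy (harmonic, 1 M) above the reactant at its lowest located minimum at ωB97M-V/def2-TZVP//B3LYP-D3(BJ)/def2-SVP in the gas phase that comes to 21.5 kcal/mol. The Grimme treatment on that standard state has a barrier in free energy (low modes after Grimme, 1 M) above the reactant at its lowest located minimum at ωB97M-V/def2-TZVP//B3LYP-D3(BJ)/def2-SVP in the gas phase that comes to 20.6 kcal/mol.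

That leaves where the step leads. The geometry method has a reaction energy of -5.7 kcal/mol in electronic energy between the minima at the two ends of the path at B3LYP-D3(BJ)/def2-SVP in the gas phase. The path ends with a reaction energy of -5.9 kcal/mol in electronic energy between the minima at the two ends of the path at ωB97M-V/def2-TZVP//B3LYP-D3(BJ)/def2-SVP in the gas phase. The calculation also has a reaction energy of -6.7 kcal/mol in electronic energy between the separate, relaxed molecules of the two sides at ωB97M-V/def2-TZVP//B3LYP-D3(BJ)/def2-SVP in the gas phase. The blind forecast of -4.0 kcal/mol for the reaction energy in electronic energy between the separate, relaxed molecules of the two sides at ωB97M-V/def2-TZVP//B3LYP-D3(BJ)/def2-SVP in the gas phase came out 2.7 kcal/mol too high.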